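`C[C:2](C)=[N+:8]=[N-:5].CCO[CH:7]=[C:9](C)C`

The question: in the cycloaddition of a diazoalkane to a trisubstituted alkene, how does the group on C7 bear on the barrier, and which other quantity changes from member to member along with it?

The diazo partner is the same in all four members, `C[C:2](C)=[N+:8]=[N-:5]`. Its carbon C2 carries two methyl groups and is doubly bonded to N8, and N8 is doubly bonded to the terminal N5. N8 bears the formal positive charge and N5 the formal negative charge. In the alkene partner, C9 carries two methyl groups and is doubly bonded to C7, and C7 carries one hydrogen and the group that varies. With the ethoxy group the reaction is drawn as `C[C:2](C)=[N+:8]=[N-:5].CCO[CH:7]=[C:9](C)C>>CCO[CH:7]1[C:2](C)(C)[N:8]=[N:5][C:9]1(C)C`. The other three alkenes are `CC[CH:7]=[C:9](C)C` with an ethyl group, `COC[CH:7]=[C:9](C)C` with a methoxymethyl group and `C[C:9](C)=[CH:7]C1CC1` with a cyclopropyl group.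

Two bonds form in every member, C2-C7 and N5-C9. C2-N8 drops to a single bond, and C7-C9 drops to a single bond. In each product the atoms C2, N8, N5, C9 and C7 make up a five-membered ring. C7 stands in that ring between C2 and C9, each with its two methyl groups, and N8 and N5 complete the ring with their double bond.

The varied group therefore sits directly on the alkene carbon that receives the diazo carbon, and the surroundings of C9 stay the same throughout. The four groups can be sorted by what they attach through and by where they hold oxygen. The ethoxy group puts its oxygen directly on C7. The methoxymethyl group also holds an oxygen, but a methylene stands between that oxygen and C7. The ethyl group and the cyclopropyl group hold carbon and hydrogen alone, and the cyclopropyl group attaches through one carbon of its three-membered ring.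

From these structures one would expect the varied group to act through the alkene. The forecaster reasoned that the diazo partner would be an electron-rich dipole with its strongest interaction going to the empty orbital of the alkene. It reasoned that groups pushing electron density into the double bond would raise that orbital, and that groups withdrawing by induction would lower it. The forecaster expected that the ethoxy oxygen would conjugate its lone pair with the double bond and would give that member the highest barrier. The forecaster judged that the bent ring bonds of the cyclopropyl group would donate less strongly than an alkoxy oxygen and would put that member next highest. The ethyl group should be the plain alkyl reference with weak donation. The forecaster thought that the methoxymethyl oxygen could not conjugate from one carbon away and would withdraw by induction. The forecaster expected that the barriers would rise from the methoxymethyl member through the ethyl member and the cyclopropyl member to the ethoxy member.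

Now to the energies: here the level is ωB97M-V/def2-TZVP//B3LYP-D3(BJ)/def2-SVP in the gas phase, energies are told in electronic energy and a barrier is measured from the separated molecules, save where something else is named. On the height of the barriers, the blind forecast that the barriers would rise in the order the methoxymethyl member, the ethyl member, the cyclopropyl member and the ethoxy member holds as far as the calculation tells them apart: in rising order of the barrier in electronic energy above the separated molecules at ωB97M-V/def2-TZVP//B3LYP-D3(BJ)/def2-SVP in the gas phase: the methoxymethyl member, 13.9 kcal/mol, and the cyclopropyl member, 14.8 kcal/mol, and the ethyl member, 14.9 kcal/mol, about the same; the ethoxy member, 16.1 kcal/mol. Across the members the calculation finds a range of 2.2 kcal/mol between the lowest and the highest value of the barrier in electronic energy above the separated molecules at ωB97M-V/def2-TZVP//B3LYP-D3(BJ)/def2-SVP in the gas phase in the series. A second figure for the same series is a range of 3.1 kcal/mol between the lowest and the highest value of the barrier in electronic energy above the separated molecules at B3LYP-D3(BJ)/def2-SVP in the gas phase in the series.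

Does the reaction energy change from member to member along with the barrier? In rising order of the reaction energy in electronic energy between the separate, relaxed molecules of the two sides at ωB97M-V/def2-TZVP//B3LYP-D3(BJ)/def2-SVP in the gas phase: the methoxymethyl member, -45.0 kcal/mol; the cyclopropyl member, -43.5 kcal/mol, and the ethyl member, -43.1 kcal/mol, about the same; the ethoxy member, -40.2 kcal/mol.

The saddle points come next. For these structures, charges are IAO charges and bond orders are Wiberg bond orders in the IAO basis, at B3LYP-D3(BJ)/def2-SVP. The transition state is early in all four members. The forming bond at the varied position is the one to read now. In rising order of the length of C2-C7 at the transition state: the ethoxy member, 2.26 Å; the methoxymethyl member, 2.30 Å, and the ethyl member, 2.31 Å, and the cyclopropyl member, 2.32 Å, about the same. The other new bond appears with N5-C9 at 2.26 Å at the transition state of the ethoxy member and with N5-C9 at 2.26 Å at the transition state of the methoxymethyl member. The two members built from carbon and hydrogen alone have N5-C9 at 2.25 Å at the transition state of the ethyl member and N5-C9 at 2.25 Å at the transition state of the cyclopropyl member.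

How evenly do the two new bonds progress? C2-C7 and N5-C9 are about equally far along at the transition state of the ethoxy member, and C2-C7 and N5-C9 are about equally far along at the transition state of the ethyl member. In the same way, at the transition state of the methoxymethyl member, C2-C7 and N5-C9 are about equally far along, and C2-C7 and N5-C9 are about equally far along at the transition state of the cyclopropyl member.

Then the charges, atom by atom, starting with the carbon that bears the varied group. In rising order of the charge on C7 at the transition state: the methoxymethyl member, -0.19 e, and the cyclopropyl member, -0.17 e, and the ethyl member, -0.17 e, about the same; the ethoxy member, 0.01 e. The other alkene carbon comes out with a charge of -0.01 e on C9 at the transition state of the ethoxy member and a charge of 0.01 e on C9 at the transition state of the methoxymethyl member. Beside these stand a charge of 0.01 e on C9 at the transition state of the ethyl member and a charge of 0.02 e on C9 at the transition state of the cyclopropyl member. The two ends of the dipole that take up the new bonds remain to be read. The ethoxy saddle point has a charge of 0.04 e on C2 at the transition state of the ethoxy member and a charge of -0.13 e on N5. The ethyl saddle point has a charge of 0.03 e on C2 at the transition state of the ethyl member and a charge of -0.13 e on N5. The methoxymethyl saddle point has a charge of 0.04 e on C2 at the transition state of the methoxymethyl member and a charge of -0.13 e on N5. The cyclopropyl saddle point has a charge of 0.04 e on C2 at the transition state of the cyclopropyl member and a charge of -0.13 e on N5.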